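`CO[C:3](=[CH2:2])[CH2:9][O:1][C:5](C(F)(F)F)=[NH:8]`

The ring of reacting atoms at the saddle point has six members, N8, C5, O1, C9, C3 and C2, and its shape is a chair. The step as drawn is `CO[C:3](=[CH2:2])[CH2:9][O:1][C:5](C(F)(F)F)=[NH:8]>>CO[C:3]([CH2:2][NH:8][C:5](C(F)(F)F)=[O:1])=[CH2:9]`.

What does the reactant hold? In `[CH2:2]=[C:3]([CH2:9][O:1][C:5](=[NH:8])C(F)(F)F)OC` the carbon C3 carries the methoxy group and stands between two methylene carbons, C2 and C9. A double bond joins C3 to C2, which is a methylene end. C9 is bonded to O1, and O1 is bonded to C5. C5 carries the trifluoromethyl group and a double bond to N8, and N8 bears one hydrogen. These six atoms make an open chain, with N8 at one end and C2 at the other.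

Which bonds must change? One bond forms and one breaks. N8-C2 forms, joining the two ends of the chain. O1-C9 breaks at the opposite side. The other four bonds change order: N8-C5 drops to a single bond, C5-O1 rises to a double bond, C3-C2 drops to a single bond, and C9-C3 rises to a double bond.

What comes out? In `[CH2:9]=[C:3]([CH2:2][NH:8][C:5](=[O:1])C(F)(F)F)OC` the nitrogen N8 is bonded to C2 and to C5, and O1 is a carbonyl oxygen on C5. C9 is now the methylene end on C3. The methoxy group stays on C3 and the trifluoromethyl group stays on C5. Seen from C5, a double bond to nitrogen has been exchanged for a double bond to oxygen. Seen from C3, the double bond has moved from one methylene carbon to the other.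

What does crossing this saddle point cost?

No structure was relaxed in a solvent: each number there rests on single points at the gas-phase geometries and is set against the gas phase; energies are electronic, at B3LYP-D3(BJ)/def2-SVP, the barrier counted from the minimum at the reactant end of the path; 0.5 kcal/mol or less counts as about the same. The calculation gives this shift a barrier of 35.9 kcal/mol in the gas phase.

In acetonitrile the conductor-like model lowers the barrier by 3.0 kcal/mol and SMD lowers it by 3.1 kcal/mol. In toluene the conductor-like model lowers the barrier by 1.6 kcal/mol and SMD lowers it by 1.6 kcal/mol. Of the two solvents in the conductor-like model, acetonitrile gives the lower barrier, by 1.4 kcal/mol.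

The charges are IAO charges. As drawn, the labelled atoms are the nitrogen N8, the oxygen O1 and the carbons C2, C3, C5 and C9: N8-C2 forms, O1-C9 breaks, N8-C5 drops to a single bond, C3-C2 drops to a single bond, C5-O1 rises to a double bond and C9-C3 rises to a double bond. At the transition state the labelled atoms bear about as much charge, signs aside, as at the reactant end of the path. In every 100 steps computed alike whose labelled atoms bear about as much charge, signs aside, at the transition state, acetonitrile in the conductor-like model lowers the barrier in 51, raises it in 16 and leaves it about the same in 33: this step belongs to the 51 with the lower barrier; in SMD acetonitrile lowers this step's barrier.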